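What can be read off the drawings before any number is asked for? The two reactants are `[H]/N=[CH:3]/C` and `O[C:9](O)=[O:5]`. C3 is the imine carbon: it is double-bonded to nitrogen and bears a methyl group and H3. C9 is the carbon of carbonic acid: it bears two hydroxyl groups and is double-bonded to O5. The product is a single molecule, `[H]/N=[C:3](/C)[O:5][CH:9](O)O`.

Which bonds have to change? C3-H3 breaks and H3-C9 forms, so the hydrogen sits on the one carbon in the reactant and on the other in the product. C3-O5 forms as well. C9-O5 drops to a single bond. The four reacting atoms C3, H3, C9 and O5 make up a ring of four at the transition state.

What would somebody say who had only these drawings? The forecaster reasoned that a four-membered ring of reacting atoms offers poor orbital overlap, and it expected a high price for that. The forecaster thought that the nitrogen lone pair and the methyl group could support positive character on C3 as H3 leaves. The forecaster argued that the two hydroxyl groups donate into the carbonyl group, so that C9 should be a reluctant taker of the hydrogen. The forecaster concluded that the hydrogen would still be nearer to C3 than to C9 at the saddle point, and that the breaking bond would be the further along of the two.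

Where does the hydrogen sit, then? The geometry of the saddle point has 1.26 Å for H3-C9 and 2.11 Å for C3-O5 and 1.59 Å for C3-H3 at the transition state. For the new bond to hydrogen, the forecast of 1.42 Å for H3-C9 came out 0.16 Å too long. For the old one, the forecast of 1.38 Å for C3-H3 came out 0.21 Å too short.

A length alone does not say how far a bond has changed, and a second yardstick is needed: by bond order is meant the Wiberg bond order in the IAO basis, by charge the IAO charge, at B3LYP-D3(BJ)/def2-SVP on the data set's geometries. On that yardstick, C3-H3 has made 74% of its change in bond order at the transition state, and H3-C9 has made 63% of its change in bond order. On which of these two is further along: the blind forecast that C3-H3 would be further along than H3-C9 at the transition state has the numbers leaning in its favour: they put C3-H3 ahead, though not by enough on every measure for a firm call.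

What about the third bond, the one that ties oxygen to the imine carbon? The calculation gives a C3-O5 bond order of 0.22 at the transition state, and C3-O5 has made 21% of its change in bond order. Held against the hydrogen transfer, H3-C9 is further along than C3-O5 at the transition state, and at the transition state, C3-H3 is further along than C3-O5. Does the hydrogen carry charge between the two carbons? The calculation finds H3 with a charge of 0.01 e at the transition state and C3 with a charge of 0.34 e. As to which side the saddle point looks like, the three forming and breaking bonds have made 53% of their change in bond order on average, and this is a central transition state.

Only now the question of height, and with it the question of what an energy means in what comes next: unless something else is named, an energy here is an electronic energy at B3LYP-D3/TZVP in the gas phase, and a barrier is counted from the separate reactants, each as the data set optimised it on its own. The energies are the RGD1 data set's own, at B3LYP-D3/TZVP; the set assigned the saddle point to this reaction with a trained classifier and reports no path followed from it at a DFT level; bond orders and charges are ours, at B3LYP-D3(BJ)/def2-SVP on the data set's geometries. For the forward climb the calculation gives a barrier of 58.8 kcal/mol in electronic energy at B3LYP-D3/TZVP in the gas phase (above the separate reactants, each as the data set optimised it on its own). On this number, the blind forecast of 48.0 kcal/mol for the barrier in electronic energy at B3LYP-D3/TZVP in the gas phase (above the separate reactants, each as the data set optimised it on its own) came out 10.8 kcal/mol too low.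

How do the two sides compare? The calculation gives a reaction energy of -3.2 kcal/mol in electronic energy at B3LYP-D3/TZVP in the gas phase (between the molecules of the two sides, each as the data set optimised it on its own). And how high is the way back? For the back reaction the calculation gives a 62.0 kcal/mol reverse barrier in electronic energy at B3LYP-D3/TZVP in the gas phase (above the product as the data set optimised it on its own).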